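The reaction as drawn is `O=c1o[cH:2][cH:6][cH:7][cH:8]1.c1coc([C:5]#[CH:3])n1>>O=C1O[C@@H:2]2[CH:6]=[CH:7][C@H:8]1[C:5](c1ncco1)=[CH:3]2`. The step drawn here, read from left to right, is a Diels-Alder reaction of a 2-pyrone with an alkyne. On the six-membered ring of the pyrone, the reacting carbon C2 carries one hydrogen and is bonded directly to the ring oxygen, while the reacting carbon C8 carries one hydrogen and is bonded directly to the carbonyl carbon of the ring. Between them lie C6 and C7, each with one hydrogen. The other reactant is a terminal alkyne: its end carbon C3 carries a hydrogen, and C5 carries an oxazole ring, attached through the ring carbon that stands between the ring oxygen and the ring nitrogen. The product is a bicyclic lactone in which C2 and C8 are the bridgeheads, each a stereocentre, joined by three bridges of two atoms each: the oxygen and carbonyl carbon of the lactone, C6 and C7, and C3 and C5. Two bonds form, C8-C5 and C2-C3, and no bond breaks. C5-C3, a triple bond in the alkyne, is a double bond in the product. C6-C2 drops to a single bond, C8-C7 drops to a single bond, and C7-C6 rises to a double bond. The two levels differ in how the energy is computed, not in the structures: the geometries are those of B3LYP-D3(BJ)/def2-SVP; the comparison is of electronic energies in the gas phase; a reaction energy is the difference between the separate, relaxed molecules of the two sides. This step's reaction energy reads -42.3 kcal/mol at B3LYP-D3(BJ)/def2-SVP and -35.6 kcal/mol at B3LYP-D3(BJ)/def2-TZVP: a shift of +6.7 kcal/mol. Within the class, over 389 counted steps, shifts run from +6.3 kcal/mol to +8.0 kcal/mol in eight cases of ten, with a median of +7.0 kcal/mol; this step, one of those counted, lies inside that span. Given a further step of the class, its reaction energy at B3LYP-D3(BJ)/def2-SVP plus 7.0 kcal/mol stands for the one at B3LYP-D3(BJ)/def2-TZVP, give or take 1.0 kcal/mol, that span's farthest reach from its median; the margin tells how well the one level can stand in for the other in this class, not how accurate either is. This step by the rule: -42.3 kcal/mol plus 7.0 kcal/mol comes to -35.3 kcal/mol; the calculation at B3LYP-D3(BJ)/def2-TZVP has -35.6 kcal/mol; the difference, 0.3 kcal/mol, is inside the margin. With the geometries unchanged, a better level, ωB97M-V/def2-TZVP, gives this step a reaction energy of -44.4 kcal/mol.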